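The azimine `CC(=O)[N-:2]/[N+:8](C)=[N:9]/C` carries an acetyl group on N2 and a methyl group on each of N8 and N9. N2 bears the formal negative charge, N8 bears the formal positive charge, and N9 stands double-bonded to N8. The alkyne `C[C:6]#[C:3]C(F)(F)F` has a trifluoromethyl group on C3 and a methyl group on C6. The product as drawn is `CC(=O)[N:2]1[N:8](C)[N:9](C)[C:3](C(F)(F)F)=[C:6]1C`.

As drawn, from left to right, this step is a 1,3-dipolar cycloaddition of an azimine to an alkyne.

Which new bonds join the two molecules? Two bonds form. N9-C3 joins the methyl-bearing end nitrogen to the carbon with the trifluoromethyl group. N2-C6 joins the acetyl-bearing end nitrogen to the carbon with the methyl group.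

What becomes of the multiple bonds already drawn? N9-N8 drops to a single bond. C3-C6, a triple bond in the alkyne, is a double bond in the product.

Where do the formal charges go? The drawing of the product shows none, and N8 there has three single bonds, to N2, to N9 and to its methyl group.

How large is the ring in the product? It has five members: three nitrogens in a row, N2, N8 and N9, and the two carbons C3 and C6.

Every barrier is taken from the separated molecules; every structure stays as optimised in the gas phase; a solvent model changes the energy alone; one level serves throughout, B3LYP-D3(BJ)/def2-SVP, and the energies are electronic. In a conductor-like polarizable continuum model of acetonitrile this step's barrier is 5.4 kcal/mol; in the SMD (solvation model based on density) continuum model of acetonitrile it is 4.7 kcal/mol, and the shift is -0.7 kcal/mol. Taking the 418 counted steps of the class together, the shift of the barrier has -1.0 kcal/mol as its median and -1.5 kcal/mol to -0.5 kcal/mol as the span of eight in ten; this step, itself counted, lies within that span. For a further step that belongs to this class, the class's rule gives that step's barrier in the SMD model of acetonitrile as the one in the conductor-like model of acetonitrile less 1.0 kcal/mol, plus or minus 0.5 kcal/mol (so far does the span reach from its median); the margin is on the shift alone, not on how true either model is. This step's barrier by the rule is 5.4 kcal/mol less 1.0 kcal/mol, which is 4.4 kcal/mol; the barrier computed in the SMD model of acetonitrile is 4.7 kcal/mol, a distance of 0.3 kcal/mol, inside the margin; with nothing taken off the gap would be 0.7 kcal/mol.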